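Two new carbon-carbon bonds have to be made, each joining a carbon of the ketene `O=[C:2]=[C:3](Cl)Cl` to a carbon of the alkyne `FC(F)C[C:4]#[CH:8]`. No bond has to be broken outright. In the drawn products, C3-C2 drops to a single bond and the C4-C8 triple bond drops to a double bond. The ketene carries its oxygen on C2 and two chlorines on C3. The alkyne carries a hydrogen on C8 and the difluoroethyl chain on C4.

The paths computed here differ in which alkyne carbon goes to which ketene carbon. On one path the unsubstituted carbon C8 goes to the carbonyl carbon C2, and the substituted carbon C4 goes to C3: `O=[C:2]=[C:3](Cl)Cl.FC(F)C[C:4]#[CH:8]>>O=[C:2]1[C:3](Cl)(Cl)[C:4](CC(F)F)=[CH:8]1`. Here C2-C8 forms and C3-C4 forms, and the product `O=[C:2]1[CH:8]=[C:4](CC(F)F)[C:3]1(Cl)Cl` has the chain on the ring carbon bonded to the dichlorinated C3. On the other path the substituted carbon C4 goes to the carbonyl carbon C2, and C8 goes to C3: `O=[C:2]=[C:3](Cl)Cl.FC(F)C[C:4]#[CH:8]>>O=[C:2]1[C:3](Cl)(Cl)[CH:8]=[C:4]1CC(F)F`. Here C2-C4 forms and C3-C8 forms, and the product `O=C1C(CC(F)F)=CC1(Cl)Cl` has the chain on the ring carbon bonded to the carbonyl carbon. Each product holds a ring of four carbon atoms.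

For what comes next, bond orders are Wiberg bond orders in the IAO basis, at B3LYP-D3(BJ)/def2-SVP. Several things are open. At each saddle point, how far has each new bond come? How high does each saddle point stand? Which pairing has the lower barrier, and what distinguishes the two structures?

Begin with the pairing that joins C8 to C2. The optimised structure has 2.83 Å for C3-C4 and 1.81 Å for C2-C8 at the transition state of the unsubstituted carbon to carbonyl carbon path. How far have these two contacts come in bond order? C2-C8 has covered 47% of the way to its product bond order, and C3-C4 has covered 10% of the way to its product bond order.

The alternative pairing joins C4 to C2 and C8 to C3. Its saddle structure, in the calculation, has 2.76 Å for C3-C8 and 1.73 Å for C2-C4 at the transition state of the substituted carbon to carbonyl carbon path. The same question applies to these contacts. C2-C4 has covered 54% of the way to its product bond order, and C3-C8 has covered 14% of the way to its product bond order.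

The question of height comes next. Unless the sentence names something else, read every energy as electronic energy at ωB97M-V/def2-TZVP on geometries from B3LYP-D3(BJ)/def2-SVP in the gas phase and every barrier as measured from the separated molecules. Side by side, from the unsubstituted carbon to carbonyl carbon path to the substituted carbon to carbonyl carbon path the barrier in electronic energy above the separated molecules at ωB97M-V/def2-TZVP//B3LYP-D3(BJ)/def2-SVP in the gas phase goes up by 3.7 kcal/mol, from 16.4 kcal/mol to 20.1 kcal/mol. On these barriers, the unsubstituted carbon to carbonyl carbon path is favoured over the substituted carbon to carbonyl carbon path, of the paths computed.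

What of the two products? The reaction energy in electronic energy between the separate, relaxed molecules of the two sides at ωB97M-V/def2-TZVP//B3LYP-D3(BJ)/def2-SVP in the gas phase on the substituted carbon to carbonyl carbon path, -55.0 kcal/mol, is higher than that on the unsubstituted carbon to carbonyl carbon path, -56.6 kcal/mol.

Then the two transition states themselves. Where on its path does each one stand? The transition state is early in both paths. Within each structure the two new bonds can be set against each other. Taking the pairing of C8 with C2, at the transition state of the unsubstituted carbon to carbonyl carbon path, C2-C8 is further along than C3-C4. In distances, C2-C8 at the transition state of the unsubstituted carbon to carbonyl carbon path, 1.81 Å, is shorter than C3-C4, 2.83 Å. Taking the pairing of C4 with C2, C2-C4 is further along than C3-C8 at the transition state of the substituted carbon to carbonyl carbon path. In distances, C3-C8 at the transition state of the substituted carbon to carbonyl carbon path, 2.76 Å, is longer than C2-C4, 1.73 Å.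

The comparison covers these two computed paths alone. A second pair of barriers stands beside those already given: the barrier in electronic energy above the separated molecules at B3LYP-D3(BJ)/def2-SVP in the gas phase on the unsubstituted carbon to carbonyl carbon path, 9.8 kcal/mol, is lower than that on the substituted carbon to carbonyl carbon path, 13.1 kcal/mol.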